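`FC(F)[C:8]1=[CH:6][C@@H:2](c2ccccc2)[N:9]=[N:3][CH2:4]1`

Read from the reactant, the atoms that react carry two groups: a phenyl ring and one hydrogen sit on C2, and a difluoromethyl group sits on C8, the ring carbon bonded to both C4 and C6. The reaction as drawn is `FC(F)[C:8]1=[CH:6][C@@H:2](c2ccccc2)[N:9]=[N:3][CH2:4]1>>FC(F)[C:8](/[CH:6]=[CH:2]\c1ccccc1)=[CH2:4].[N:9]#[N:3]`. The step drawn here, read from left to right, is a retro-Diels-Alder loss of dinitrogen from a 3,6-dihydropyridazine to a diene.

The reactant is a six-membered ring of four carbons and two nitrogens, joined in the order C2, N9, N3, C4, C8, C6 and back to C2. A double bond joins N3 and N9, and another joins C6 and C8. C2 is a stereocentre, C4 is a methylene carbon bonded to N3, and C6 bears one hydrogen. The right side of the drawing has two molecules: dinitrogen, made of N3 and N9, and an open-chain diene whose carbon chain runs C2, C6, C8, C4, with C4 as its methylene end. Two bonds break, C2-N9 and C4-N3. N3-N9 rises to a triple bond. C2-C6 rises to a double bond, and C8-C4 rises to a double bond as well. C6-C8 drops to a single bond. The phenyl ring on C2 and the carbon C8 are drawn cis on the new double bond of the diene.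

The structures are the gas-phase ones throughout, and a solvent model is laid on them in single-point calculations; all barriers rest on electronic energies from B3LYP-D3(BJ)/def2-SVP; every barrier is taken from the reactant at its lowest located minimum. The barrier of this step is 9.3 kcal/mol in the gas phase, 10.4 kcal/mol in a conductor-like polarizable continuum model of toluene; the shift with the change of medium is +1.1 kcal/mol. Taking the 345 counted steps of the class together, the median of the shifts is +1.0 kcal/mol, and +0.5 kcal/mol to +1.2 kcal/mol is the span of eight in ten; this step is one of the counted; it lies within that span. Should a further step of the class come up, the barrier in the gas phase plus 1.0 kcal/mol serves as the estimate of the one in the conductor-like model of toluene, in most cases within 0.5 kcal/mol (so far does the span reach from its median); the margin tells how well the one medium's barrier can stand in for the other's, nothing on the continuum model's accuracy. Carried out on this step, the rule gives 9.3 kcal/mol plus 1.0 kcal/mol, that is 10.3 kcal/mol; in the conductor-like model of toluene the calculation finds 10.4 kcal/mol, a distance of 0.1 kcal/mol, inside the margin; the barrier in the gas phase, left as it is, lies 1.1 kcal/mol from the value computed in the conductor-like model of toluene.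

How often such an estimate holds was counted on some computed cases of the class; for further cases it may hold less often.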